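Bonds to make and break in `C1CC1[N+:5](=[CH2:8])[O-:3].C/[CH:2]=[N:1]/C>>C[C@H:2]1[CH2:8][N:5](C2CC2)[O:3][N:1]1C`: C8-C2 and O3-N1 form, nothing breaks outright, C8-N5 drops to a single bond, and C2-N1 drops to a single bond.

The step drawn here, read from left to right, is a 1,3-dipolar cycloaddition of a nitrone to an imine. This way round is one of two ways in which these two partners could add; calculation alone does not settle which way such partners take in an experiment.

The nitrone, `[CH2:8]=[N+:5]([O-:3])C1CC1`, has the formal positive charge on N5, which bears a cyclopropyl group, and the formal negative charge on O3; C8 is a methylene end, double-bonded to N5. The imine, `C/[CH:2]=[N:1]/C`, has a methyl group and a hydrogen on C2 and a methyl group on N1, and its two methyl groups are drawn trans across the double bond. The product, `C[C@H:2]1[CH2:8][N:5](C2CC2)[O:3][N:1]1C`, is a neutral ring of five atoms running C2, C8, N5, O3, N1, with O3 flanked by two nitrogens. C2 is a stereocentre in it, drawn as one configuration. The transition state of this path is the exo one.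

Barriers are told in electronic energy, at B3LYP-D3(BJ)/def2-SVP; a barrier is counted from the separated molecules; no structure was relaxed in a solvent model: each such model acts on the gas-phase geometries as they are. From the gas phase to a conductor-like polarizable continuum model of toluene this step's barrier goes from 24.5 kcal/mol to 24.4 kcal/mol: the change of medium shifts the barrier by -0.1 kcal/mol. Looking at all 63 counted steps of this class, the shifts centre on a median of +1.9 kcal/mol, with eight of ten inside +1.2 kcal/mol to +2.5 kcal/mol; this step does not belong to those counted and lies below that span; this step carries the note above, and most steps with such a note were left out of such counts. If a further step of this class is in question, the class's rule gives that step's barrier in the conductor-like model of toluene as the one in the gas phase plus 1.9 kcal/mol; the margin on that is 0.7 kcal/mol, the span's greatest distance from the median; no error of a continuum model is in that margin, only the spread of the shift. With this step's own numbers the rule reads 24.5 kcal/mol plus 1.9 kcal/mol, or 26.4 kcal/mol; computed in the conductor-like model of toluene, the barrier is 24.4 kcal/mol, so that 2.0 kcal/mol lies between the two, outside the margin; had nothing been added, only 0.1 kcal/mol would lie between the two: this step is served better without the rule.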